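The question is what barrier and what reaction energy the step `CO[C:4]1=[CH:5][CH:1]=[CH:6]C1.FC(F)[CH:8]=[O:9]>>CO[C@@:4]12C[C@@H:6]([CH:1]=[CH:5]1)[O:9][C@H:8]2C(F)F` has at each level of theory to hand.

C4-C8 and C6-O9 are the two bonds that have to be made, and they join the two molecules. C4 is the ring carbon that bears the methoxy group in the diene `CO[C:4]1=[CH:5][CH:1]=[CH:6]C1`, and C6 is the ring carbon at the other end of the diene unit C4, C5, C1, C6. C8 is the carbonyl carbon of `[O:9]=[CH:8]C(F)F`, the carbon that bears the difluoromethyl group, and O9 is its oxygen. C8-O9 drops to a single bond. C4-C5 drops to a single bond, C1-C6 drops to a single bond, and C5-C1 rises to a double bond. In the product `CO[C@:4]12[CH:5]=[CH:1][C@H:6](C1)[O:9][C@H:8]2C(F)F`, three bridges link C4 and C6: the methylene carbon of the old ring, the pair C5 and C1, and the pair C8 and O9. The step drawn here, read from left to right, is a hetero-Diels-Alder reaction of a diene with a heterodienophile.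

The saddle point of this step and the minima on both sides were optimised at B3LYP-D3(BJ)/def2-SVP, and every other level is a single point on those geometries. At the saddle point the reacting atoms form a ring of six atoms, and the transition state is endo. How high is the barrier at the level of the geometries themselves? What is the energy between the two sides? And what does each single point give for these two quantities?

The level is B3LYP-D3(BJ)/def2-SVP in the gas phase, the energies are given in electronic energy and a barrier is counted from the separated molecules, unless something else is named. For the saddle point, the calculation finds a barrier that comes to 10.9 kcal/mol in electronic energy above the separated molecules at B3LYP-D3(BJ)/def2-SVP in the gas phase. Between the two sides of the step lies a reaction energy that comes to -11.2 kcal/mol in electronic energy between the separate, relaxed molecules of the two sides at B3LYP-D3(BJ)/def2-SVP in the gas phase.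

Next comes the single point at B3LYP-D3(BJ)/def2-TZVP. For the saddle point it yields a barrier that comes to 16.1 kcal/mol in electronic energy above the separated molecules at B3LYP-D3(BJ)/def2-TZVP//B3LYP-D3(BJ)/def2-SVP in the gas phase. For the two sides of the step it yields a reaction energy that comes to -4.4 kcal/mol in electronic energy between the separate, relaxed molecules of the two sides at B3LYP-D3(BJ)/def2-TZVP//B3LYP-D3(BJ)/def2-SVP in the gas phase. From B3LYP-D3(BJ)/def2-SVP to B3LYP-D3(BJ)/def2-TZVP//B3LYP-D3(BJ)/def2-SVP the barrier, counted from the separated molecules, rises by 5.2 kcal/mol; both barriers are in electronic energy in the gas phase.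

One further single point remains. The saddle point now comes out with a barrier that comes to 15.6 kcal/mol in electronic energy above the separated molecules at ωB97M-V/def2-TZVP//B3LYP-D3(BJ)/def2-SVP in the gas phase. The two sides of the step are separated by a reaction energy that comes to -13.7 kcal/mol in electronic energy between the separate, relaxed molecules of the two sides at ωB97M-V/def2-TZVP//B3LYP-D3(BJ)/def2-SVP in the gas phase. From B3LYP-D3(BJ)/def2-SVP to ωB97M-V/def2-TZVP//B3LYP-D3(BJ)/def2-SVP the barrier, counted from the separated molecules, rises by 4.7 kcal/mol; both barriers are in electronic energy in the gas phase.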